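In `[Cl:6][C:9][Cl:8].Fc1cccc([C:1]#[C:4]c2ccccc2)c1>>Fc1cccc([C:1]2=[C:4](c3ccccc3)[C@:9]2([Cl:6])[Cl:8])c1`, two bonds have to be made, C9-C1 and C9-C4, and none has to be broken. The step drawn here, read from left to right, is an addition of a singlet carbene to an alkyne (a cyclopropene forms). On the left stand two separate molecules. One is dichlorocarbene, `[Cl:6][C:9][Cl:8]`, in which a neutral carbon, C9, is bonded to the two chlorine atoms Cl6 and Cl8 and to nothing else. The other is a diarylalkyne, `Fc1cccc([C:1]#[C:4]c2ccccc2)c1`, whose triple bond joins C1 and C4. C1 bears a benzene ring with a fluorine atom meta to the point of attachment, and C4 bears an unsubstituted phenyl group. Neither alkyne carbon carries hydrogen: each has two neighbours, one aryl carbon and its alkyne partner. On the right stands one molecule, the cyclopropene `Fc1cccc([C:1]2=[C:4](c3ccccc3)[C:9]2([Cl:6])[Cl:8])c1`, which holds every atom of both reactants. Its three-membered ring consists of C1, C4 and C9. C9 has four bonds in this molecule, to C1, C4, Cl6 and Cl8. The bond between C1 and C4 is drawn triple in the alkyne and double in the ring. Each of these two alkene carbons has three neighbours: C1 is bonded to C4, C9 and the fluorinated ring, and C4 is bonded to C1, C9 and the phenyl group. The energies are electronic, in the gas phase; one set of geometries, optimised at B3LYP-D3(BJ)/def2-SVP, serves both levels; reaction energies are differences between the separate, relaxed molecules of the two sides. The reaction energy of this step is -72.4 kcal/mol at M06-2X/def2-TZVP, -70.6 kcal/mol at ωB97M-V/def2-TZVP: the reaction energy shifts by +1.8 kcal/mol. Among the 239 steps counted for this class, shifts run from +1.9 kcal/mol to +3.4 kcal/mol in eight cases of ten, with a median of +2.7 kcal/mol; among those counted, this step lies under that span. With a further step of this class in hand, its reaction energy at M06-2X/def2-TZVP plus 2.7 kcal/mol stands for the one at ωB97M-V/def2-TZVP; the margin is 0.8 kcal/mol (how far the span above reaches from its median); the margin tells how well the one level can stand in for the other in this class, not how accurate either is. Applied to this step, the rule turns -72.4 kcal/mol into -69.7 kcal/mol (plus 2.7 kcal/mol), where ωB97M-V/def2-TZVP gives -70.6 kcal/mol, 0.9 kcal/mol away, outside the margin.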